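`Fc1cccc([C@:7]23O[C@H:6]([CH:8]=[CH:2]2)[C:4](C(F)(F)F)=[C:1]3C(F)(F)F)c1>>Fc1cccc(-[c:7]2o[cH:6][cH:8][cH:2]2)c1.FC(F)(F)[C:4]#[C:1]C(F)(F)F`

`FC(F)(F)[C:4]1=[C:1](C(F)(F)F)[C@@H:7]2O[C@H:6]1[CH:8]=[CH:2]2>>FC(F)(F)[C:4]#[C:1]C(F)(F)F.o1[cH:7][cH:2][cH:8][cH:6]1`

The two reactions drawn here belong to one class: read from left to right, each is a retro-Diels-Alder loss of an alkyne from a 7-oxanorbornadiene to a furan.

One change separates the two structures: C7 bears a 3-fluorophenyl group in the 3-fluorophenyl member and a hydrogen atom in the hydrogen member. That group stands directly on a reacting atom, with C7 at one end of a bond that breaks.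

Each reactant is a bicycle: a six-membered carbon ring spanned by one bridging oxygen atom. The oxygen links the two bridgeheads, C7 and C6, and C6 bears a hydrogen atom in both members. Two carbon bridges also run between C7 and C6. One is the double bond C4-C1, with a trifluoromethyl group on each of its carbons; C1 is bonded to C7, and C4 to C6. The other is the double bond C2-C8, with C2 bonded to C7 and C8 to C6.

In both reactions C7-C1 and C6-C4 break, and no bond forms between atoms that start apart. C4-C1 rises to a triple bond. C7-C2 and C8-C6 rise to double bonds, and C2-C8 drops to a single bond.

One product is the same in both: an alkyne with a trifluoromethyl group on each end. The other is a five-membered furan ring. The hydrogen member gives furan itself, and the 3-fluorophenyl member gives a furan with the 3-fluorophenyl group on C7, the carbon beside the oxygen.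

The geometries come from B3LYP-D3(BJ)/def2-SVP for both levels; the zero of both barriers is the reactant at its lowest located minimum; no lower barrier is named where the two lie within 1.0 kcal/mol; all barriers here are electronic energies in the gas phase.

At B3LYP-D3(BJ)/def2-SVP, the 3-fluorophenyl member has a barrier of 28.6 kcal/mol and the hydrogen member one of 32.3 kcal/mol: the two lie 3.7 kcal/mol apart, and the 3-fluorophenyl member has the lower barrier.

At B3LYP-D3(BJ)/def2-TZVP the barrier is 26.2 kcal/mol for the 3-fluorophenyl member and 30.2 kcal/mol for the hydrogen member: the 3-fluorophenyl member has the lower one, by 4.0 kcal/mol.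

The barriers move by -2.4 kcal/mol for the 3-fluorophenyl member and by -2.1 kcal/mol for the hydrogen member between B3LYP-D3(BJ)/def2-SVP and B3LYP-D3(BJ)/def2-TZVP: the gap (the hydrogen member's barrier less the 3-fluorophenyl member's) goes from +3.7 kcal/mol to +4.0 kcal/mol and so moves by 0.3 kcal/mol.

With 202 pairs of 157 reactions of this class counted, a single barrier moves by a median of 1.6 kcal/mol, the gap of a pair by a median of 0.2 kcal/mol, signs left aside; eight of ten gaps keep within 0.4 kcal/mol; the order that is called at B3LYP-D3(BJ)/def2-SVP, in 95 pairs, stands at B3LYP-D3(BJ)/def2-TZVP in 87, is turned round in none and is too close to call in 8; this pair is among those counted.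

When a further pair of the class is taken up, the gap at B3LYP-D3(BJ)/def2-SVP stands for the gap at B3LYP-D3(BJ)/def2-TZVP, give or take 0.4 kcal/mol in eight cases of ten; the barriers themselves move at least twice as far: 1.6 kcal/mol in the median against 0.2 kcal/mol; none of these numbers says how accurate either level is.

With 0.3 kcal/mol, the move of this pair's gap lies within the 0.4 kcal/mol that eight of ten keep; the 3-fluorophenyl member has the lower barrier at B3LYP-D3(BJ)/def2-SVP and at B3LYP-D3(BJ)/def2-TZVP alike: the order holds.

How often such an estimate holds was counted on some computed cases of the class; for further cases it may hold less often.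

With the geometries unchanged, a better level, ωB97M-V/def2-TZVP, gives barriers of 35.7 kcal/mol for the 3-fluorophenyl member and 37.9 kcal/mol for the hydrogen member.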